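Start with what sits on the reacting atoms in this reaction: `C[N-:6][N+:7]#[C:5]C(F)(F)F.Clc1ccccc1C[C:8]#[CH:9]>>C[n:6]1[n:7][c:5](C(F)(F)F)[cH:9][c:8]1Cc1ccccc1Cl`. As drawn, from left to right, this step is a 1,3-dipolar cycloaddition of a nitrile imine to an alkyne. Take the nitrile imine: what stands at its two ends? C5, the carbon end, carries a trifluoromethyl group, and N6, the nitrogen end, carries a methyl group and the formal negative charge. Between them stands N7 with the formal positive charge, joined to C5 by a triple bond as drawn and to N6 by a single bond. Now the alkyne, which is terminal: C9 bears a hydrogen, and C8 bears a methylene group that links it to a benzene ring. That ring has a chlorine on the carbon next to the one bearing the methylene group. Which end of the alkyne meets which end of the nitrile imine? As drawn, C5-C9 forms between the trifluoromethyl-bearing carbon and the hydrogen-bearing alkyne carbon, and N6-C8 forms between the methyl-bearing nitrogen and the alkyne carbon with the methylene group. C5-N7 and C9-C8 are drawn as triple bonds on the left of the arrow and as ring bonds on the right. What is new in the product? You now have a ring of five atoms, N6, N7, C5, C9 and C8, with both nitrogens neutral as drawn; C5 bears the trifluoromethyl group, C9 a hydrogen, N6 the methyl group and C8 the chlorobenzyl group. Both barriers are electronic energies in the gas phase, counted from the separated molecules, on geometries from B3LYP-D3(BJ)/def2-SVP. -2.2 kcal/mol: by so much this step's barrier moves from M06-2X/def2-TZVP, 10.8 kcal/mol, to ωB97M-V/def2-TZVP, 8.6 kcal/mol. For that change the class's median is -1.5 kcal/mol over 112 steps computed alike; eight of ten lie between -2.1 kcal/mol and -1.1 kcal/mol; this step lies under the lower end of that span. With the median of the class added, the barrier at M06-2X/def2-TZVP met the one at ωB97M-V/def2-TZVP within 0.6 kcal/mol in eight of ten or more of the counted steps; the same sum and allowance serve for a next step computed alike. Left as it stands, this step's 10.8 kcal/mol at M06-2X/def2-TZVP lies 2.2 kcal/mol from its barrier at ωB97M-V/def2-TZVP; adding the median gives 9.3 kcal/mol and leaves 0.7 kcal/mol: outside the allowance. The 112 steps counted do not include this step.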